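Two reactions for the notebook, in this order: `[H]/N=[CH:10]/[CH3:13].NN(N)[N:7]=[CH2:6]>>N=[C:10]=[CH2:13].NN(N)[NH:7][CH3:6]` and `C[C:5](=O)[OH:8].C=[CH:1][O:9]O>>C[C:5](=O)[O:9]O.C=[CH:1][OH:8]`. Which has the higher barrier, the double hydrogen transfer from the imine to its methylene partner or the oxygen swap between acetic acid and the vinyl hydroperoxide, counted in electronic energy and again in free energy, and how does the gap between them compare across those two counts?

Read the first reaction atom by atom. One molecule is ethanimine, a two-carbon imine. Its carbon C10 carries a double bond to a nitrogen that bears one hydrogen, then a hydrogen of its own, H10, and a methyl group whose carbon is C13. One of the three methyl hydrogens is named H13. The partner has a central nitrogen with three nitrogen-bound arms in effect reduced to this: two amino groups and a third nitrogen, N7. N7 is joined by a double bond to the methylene carbon C6. Counting off the drawing, the imine has five bonds to hydrogen: three on C13, one on C10 and one on its nitrogen. The partner has six: two on C6 and two on each amino group.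

Now what changes. H13 leaves C13 and lands on C6: C13-H13 breaks and H13-C6 forms. H10 leaves C10 and lands on N7: C10-H10 breaks and H10-N7 forms. That makes two bonds that form and two that break, and all four end at a hydrogen. C13-C10 rises to a double bond. C6-N7 drops to a single bond. Going round the reacting atoms, the path runs C13, C10, H10, N7, C6, H13 and back to C13, which is the ring of six atoms at the transition state.

On the right side stand two molecules that were absent on the left. One is a ketenimine: C13 is now a methylene end, double-bonded to C10, and C10 keeps its double bond to the nitrogen, so two double bonds meet at C10. The other is a saturated product: C6 is now a methyl carbon with three hydrogens, and N7 bears the former H10. The central nitrogen and its two amino groups stand untouched, and the hydrogen on the imine nitrogen stays where it was. The imine gives up two hydrogens, and its partner takes up both.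

The second reaction starts from acetic acid: a methyl group on the carboxyl carbon C5, which also carries a double-bonded oxygen and the hydroxyl oxygen O8. The partner is vinyl hydroperoxide: a vinyl group whose inner carbon C1 is bonded to O9, and O9 is bonded to a further oxygen that bears a hydrogen. Counting again, acetic acid has four bonds to hydrogen, three on the methyl group and one on O8. The hydroperoxide also has four, three on the vinyl carbons and one on the outer oxygen.

Four bonds change here too: C5-O9 forms, O8-C1 forms, C5-O8 breaks and C1-O9 breaks. All four run between carbon and oxygen. O8 moves from C5 over to C1 and carries its hydrogen along. O9 moves from C1 over to C5 and carries the outer oxygen and that oxygen's hydrogen along. The reacting atoms C5, O8, C1 and O9 form a ring of four atoms at the transition state. On the right side stand peracetic acid, with O9 now on C5 and the oxygen-oxygen link intact, and vinyl alcohol, with O8 now on C1. The carbon-oxygen double bond at C5 and the carbon-carbon double bond at C1 are there on both sides.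

Now the two next to each other. Each takes in two molecules and gives out two, each has two bonds that form and two that break, and in each the reacting atoms close a ring at the transition state. The rings have six atoms in one reaction and four in the other. In the first reaction two hydrogens change partners and double bonds shift place; in the second reaction heavy atoms change partners and every double bond stays put. The first reaction's molecules hold carbon, nitrogen and hydrogen, and the second reaction's hold carbon, oxygen and hydrogen. The groups they carry differ all the way through.

Side by side, one or more of the bonds that form or break in the first reaction end at a hydrogen atom, in the second reaction none does; both start from two molecules and end as two; the two are paired because their electronic barriers lie within 5.0 kcal/mol, their heavy atoms within three, they share no molecule and are not of one class. Both left sides are two separate molecules, each drawn apart from its partner. Each barrier is counted from the separated molecules; all stand at ωB97M-V/def2-TZVP on geometries from B3LYP-D3(BJ)/def2-SVP in the gas phase. Zero-point and thermal terms come from a frequency calculation at B3LYP-D3(BJ)/def2-SVP, at 298.15 K. For the first reaction, in kcal/mol: 67.3 in electronic energy, 63.6 with zero-point energy, 62.8 as an enthalpy, 75.5 as a free energy (harmonic, 1 atm), 74.2 as a free energy (low modes after Grimme, 1 M). The second reaction's barrier in kcal/mol: electronic energy 71.8; with zero-point energy 71.9; enthalpy 70.9; free energy (harmonic, 1 atm) 85.2; free energy (low modes after Grimme, 1 M) 83.4. Each drawing passes from a left side of two molecules through one saddle point. Moving the standard state from 1 atm to 1 M lowers both free-energy barriers by 1.9 kcal/mol at 298.15 K (RT ln 24.46): in each reaction two molecules become one saddle point. Apart from the standard state, the last step moves the first reaction's barrier by +0.6 and the second's by +0.1 kcal/mol: the low modes' treatment after Grimme. The second reaction's barrier is the higher in both: by 4.5 kcal/mol in electronic energy and by 9.2 kcal/mol in free energy (low modes after Grimme, 1 M), a gap wider by 4.7 kcal/mol. Zero-point energy gives -3.8, the step to enthalpy +0.2, the step to free energy -1.6 and the last step +0.5 kcal/mol to the first reaction's barrier less the second's: in sum -4.7 kcal/mol, from -4.5 kcal/mol in electronic energy to -9.2 kcal/mol in free energy (low modes after Grimme, 1 M); a plus raises the first reaction's barrier against the second's. The largest of the four parts is that of zero-point energy; that step leads in 81 of every 100 pairs of this kind (a hydrogen at the changing bonds in one reaction alone; both from two molecules to two) drawn as this one is, computed alike, in which one step leads at all. Adding zero-point energy moves the first reaction's barrier by -3.7 and the second reaction's by +0.1 kcal/mol: the first reaction's step is the lower by 3.8 kcal/mol. C10-H10 sits on the imine carbon, the atom between the methyl carbon and the nitrogen in the drawing. Across both drawings, above 2,500 cm-1 the first reaction has eleven modes in the two separate molecules and nine at the saddle point, the second eight and eight; in both the first count equals the number of bonds to hydrogen atoms; the first reaction has two such modes fewer at its saddle point and two bonds to hydrogen that break, C13-H13 and C10-H10; the second reaction has none fewer and none that breaks. With the bonds to hydrogen on one side and everything else on the other, the first reaction's zero-point step has -8.7 from the modes above 2,500 cm-1 and +5.0 kcal/mol from all other modes together, the second's -0.5 and +0.6 kcal/mol: the part of the modes above 2,500 cm-1 is the lower in the first reaction, by 8.2 kcal/mol. For the imine and acetic acid pair drawn at the start, the zero-point step is the lower where a hydrogen is among the atoms whose bonds form or break, as in 88 of 100 pairs of this kind; here every pair of the kind is counted, whichever step leads, and only the two zero-point steps are compared. The modes above 2,500 cm-1 are the stretches of the bonds to hydrogen; in the first reaction the two bonds to hydrogen that break have no such stretch at the saddle point, and these stretches' zero-point energy comes off the barrier; all other modes together take back 4.4 kcal/mol of the 8.2 kcal/mol that the modes above 2,500 cm-1 put between the two zero-point steps.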